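A: The forecaster could see the structures, the bonds that change, the level and the medium, and it could see no number of the calculation. The step as drawn is `[H]/N=[C:8](\C)[C:9](C)(C)/[N:2]=[CH:4]\C>>[H]/N=[C:8](C)/[N+:2](=[CH:4]/C)[C-:9](C)C`.

B: What can be read off those drawings?

A: In the reactant, C9 carries two methyl groups and is bonded to both C8 and N2. C8 bears a methyl group and an imino nitrogen. N2 is double-bonded to C4. In the product, C8 sits on N2, with its methyl group and imino nitrogen still in place. C9 keeps its two methyl groups and its link to N2. The drawing gives N2 a formal positive charge and C9 a formal negative charge. C8-N2 forms and C9-C8 breaks.

B: So C8 moves across to the neighbouring atom. How did the forecaster picture that move?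

A: The forecaster reasoned that C8 would slide from C9 to N2 through a bridged arrangement. It pictured C8 partly bonded to both atoms at once. The forecaster argued that a neutral reactant going to a charge-separated product should climb steeply. It thought that this climb and the three-centre bridge should both add to the barrier. The forecaster guessed a figure for the barrier from these two points.

B: What would the transition state look like on that reasoning?

A: The forecaster judged that it should resemble the product and be late. It pictured C8-N2 fairly advanced and C9-C8 well stretched. The forecaster guessed a length for each of these two bonds from that picture.

B: Then let us go to the calculation. How high is the barrier?

A: First the convention: unless something else is named, an energy here is an electronic energy at ωB97M-V/def2-TZVP on geometries from B3LYP-D3(BJ)/def2-SVP in the gas phase, and a barrier is counted from the minimum at the reactant end of the path. On that footing the calculation gives the step a barrier in electronic energy above the minimum at the reactant end of the path at ωB97M-V/def2-TZVP//B3LYP-D3(BJ)/def2-SVP in the gas phase that comes to 64.7 kcal/mol. The blind forecast of 48.0 kcal/mol for the barrier in electronic energy above the minimum at the reactant end of the path at ωB97M-V/def2-TZVP//B3LYP-D3(BJ)/def2-SVP in the gas phase was 16.7 kcal/mol too low.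

B: And the product end of the step?

A: The step has a reaction energy in electronic energy between the minima at the two ends of the path at ωB97M-V/def2-TZVP//B3LYP-D3(BJ)/def2-SVP in the gas phase that comes to 41.1 kcal/mol.

B: What about the new bond at the saddle point?

A: The optimised structures have a C8-N2 distance of 1.56 Å at the transition state and a C8-N2 distance of 1.46 Å at the product end of the path. The blind forecast of 1.85 Å for C8-N2 at the transition state was 0.29 Å too long.

B: And the bond that breaks?

A: Here the path has a C9-C8 distance of 1.55 Å at the reactant end of the path and a C9-C8 distance of 1.80 Å at the transition state. The forecast of 2.05 Å for C9-C8 was 0.25 Å too long.

B: How far has each bond come at that point?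

A: By bond order is meant the Wiberg bond order in the IAO basis, by charge the IAO charge, at B3LYP-D3(BJ)/def2-SVP. The saddle point carries a bond order of 0.70 for C8-N2 at the transition state and a bond order of 0.52 for C9-C8. Around N2 it also has a bond order of 1.06 for C9-N2 and a bond order of 1.56 for C4-N2.

B: And the charges?

A: N2 carries -0.29 e on N2 at the reactant end of the path and -0.08 e on N2 at the transition state, while C9 carries 0.12 e on C9 at the reactant end of the path and 0.06 e on C9 at the transition state.

B: Can the bond orders be put on a common scale?

A: C8-N2 stands at 75% of its change in bond order, and C9-C8 stands at 45% of its change in bond order. At the transition state, C8-N2 is further along than C9-C8. On average the two forming and breaking bonds stand at 60% of their change in bond order at the transition state. The path runs in one stage.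

B: So where does the saddle point stand on the path?

A: The blind forecast that the transition state would be late holds: the saddle point is late.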